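Start with the rings and how they are joined. `C=CC(=O)N1CC2(CC(n3n[c:5](-[c:1]4cccnc4)[c:6](-[c:7]4[c:3](Cl)ccc5[nH]n[cH:4][c:8]54)[c:2]3C)C2)C1`, molecule A, opens with an azetidine whose nitrogen carries an acryloyl group; that azetidine shares its spiro carbon with a cyclobutane, and the cyclobutane bonds through its opposite carbon to a nitrogen of a pyrazole. The pyrazole then holds a pyridine ring at C5 and an indazole at C6. `CCN(CC)c1nc(C)[n:9][c:15]2n1n[c:13](C)[c:11]2-[c:12]1[c:10](Cl)cc(Cl)c[cH:14]1`, molecule B, has a fused core instead: a pyrazole and a triazine share the bond from C15 to a ring nitrogen, the triazine carries a diethylamino group and a methyl group, and C11 of the pyrazole holds a dichlorophenyl ring. OrbMol v2 (a neural network potential) provided energies and structures. At the moving part the pair is alike in outline: each bond links a pyrazole carbon to a benzene carbon. Each shows a biaryl-type turn through the plane. The difference sits in which side is fused: in molecule A the benzene belongs to the indazole and the pyrazole stands alone, while in molecule B the pyrazole belongs to the fused core and the benzene stands alone.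

Walk outward from the bond. Around C6-C7 of molecule A, C2 bears a methyl group, C5 bears an aryl ring, C8 belongs to a fused ring and C3 bears a chlorine. At the saddle point C5 of molecule A faces C8 and C2 faces C3. The twist about C6-C7 of molecule A is about 60° in the first minimum, 1° in the transition state and about 60° in the second minimum. The pyridine hangs from C5 by its carbon C1, with a single carbon between C1 and the pyridine nitrogen. C5-C1 of molecule A turns as well on the way. H4 sits on the indazole carbon bonded to C8. Where C5 of molecule A passes C8, C1···H4 closes to 2.33 Å at the transition state.

Same walk again. Around C11-C12 of molecule B, C15 belongs to a fused ring, C13 bears a methyl group, C10 bears a chlorine and C14 bears a hydrogen. At the transition state C15 of molecule B faces C14 and C13 faces C10. The twist about C11-C12 of molecule B reads 0° in the transition state, against about 55° in the first minimum and about 60° in the second minimum. The other chlorine sits para to C12. The hydrogen at C14 is H14, and N9 is the triazine nitrogen bonded to C15. Where C15 of molecule B passes C14, N9···H14 closes to 1.99 Å at the saddle point. A single saddle point was found in each molecule, and more may exist.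

On to the energies. The measure is gas-phase electronic energy, from the starting minimum. Getting across costs a barrier of 30.3 kcal/mol for molecule A and a 12.3 kcal/mol barrier for molecule B. A single starting conformer stands behind each barrier. The end minus the start of molecule A comes to 0.1 kcal/mol, and the two count as level. The end of molecule B lies at 0.2 kcal/mol against the start, which counts as level. The potential imitates ωB97M-V in def2-TZVPD. Now set the barriers side by side. From molecule B to molecule A the barrier goes up by 18.0 kcal/mol. Keep the indazole and the fused triazine core in view here. These are different molecules, so a gap in barrier need not come from the axis alone.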